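`COC(=O)C[C:1](=[O:6])[CH2:3][SiH3:5]`

The carbonyl carbon C1 carries the oxygen O6 and two methylene groups. One of these, C3, bears the silyl group through Si5; the other leads on to the methyl ester group, which sits two bonds away from C1 and stays as drawn on both sides. The step reads `COC(=O)C[C:1](=[O:6])[CH2:3][SiH3:5]>>COC(=O)C[C:1]([O:6][SiH3:5])=[CH2:3]`. The two ends differ in where Si5 sits: on C3 at the left, on O6 at the right. Si5-O6 forms and Si5-C3 breaks, while in the drawing C3-C1 rises to a double bond and C1-O6 drops to a single bond. The step drawn here, read from left to right, is a 1,3-shift of a silyl group from carbon to oxygen.

How high is the saddle point between these two structures? And what does a quoted height mean, given that one saddle point can carry several correct numbers? Throughout, the level is ωB97M-V/def2-TZVP//B3LYP-D3(BJ)/def2-SVP in the gas phase, the energies are given in electronic energy and a barrier is counted from the reactant at its lowest located minimum, unless something else is named. The step has a barrier of 30.5 kcal/mol above the reactant at its lowest located minimum, in electronic energy at ωB97M-V/def2-TZVP//B3LYP-D3(BJ)/def2-SVP in the gas phase.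

The next kind of energy brings in zero-point vibration, and with it the step has a barrier of 29.7 kcal/mol above the reactant at its lowest located minimum, in electronic energy with zero-point energy at ωB97M-V/def2-TZVP//B3LYP-D3(BJ)/def2-SVP in the gas phase. Going from electronic energy to electronic energy with zero-point energy at B3LYP-D3(BJ)/def2-SVP in the gas phase moves the barrier, counted from the reactant at its lowest located minimum, by 0.8 kcal/mol: the two values count as about the same. Enthalpy comes next, where the step has a barrier of 29.4 kcal/mol above the reactant at its lowest located minimum, in enthalpy at ωB97M-V/def2-TZVP//B3LYP-D3(BJ)/def2-SVP in the gas phase. Going from electronic energy to enthalpy at B3LYP-D3(BJ)/def2-SVP in the gas phase lowers the barrier, counted from the reactant at its lowest located minimum, by 1.1 kcal/mol.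

The activation quantity of transition-state theory, the one that enters the rate, is the difference in thermodynamic potential at constant temperature and pressure between the transition state and the reactant from which it is reached. In the harmonic treatment the step has a barrier of 29.2 kcal/mol above the reactant at its lowest located minimum, in free energy (harmonic, 1 atm) at ωB97M-V/def2-TZVP//B3LYP-D3(BJ)/def2-SVP in the gas phase. Going from electronic energy to free energy (harmonic, 1 atm) at B3LYP-D3(BJ)/def2-SVP in the gas phase lowers the barrier, counted from the reactant at its lowest located minimum, by 1.3 kcal/mol. The low modes receive a treatment of their own in the next variant, which gives a barrier of 29.7 kcal/mol above the reactant at its lowest located minimum, in free energy (low modes after Grimme, 1 atm) at ωB97M-V/def2-TZVP//B3LYP-D3(BJ)/def2-SVP in the gas phase. Going from electronic energy to free energy (low modes after Grimme, 1 atm) at B3LYP-D3(BJ)/def2-SVP in the gas phase moves the barrier, counted from the reactant at its lowest located minimum, by 0.8 kcal/mol: the two values count as about the same. The last variable is the standard state, with the harmonic treatment at a barrier of 29.2 kcal/mol above the reactant at its lowest located minimum, in free energy (harmonic, 1 M) at ωB97M-V/def2-TZVP//B3LYP-D3(BJ)/def2-SVP in the gas phase and the low-mode treatment at a barrier of 29.7 kcal/mol above the reactant at its lowest located minimum, in free energy (low modes after Grimme, 1 M) at ωB97M-V/def2-TZVP//B3LYP-D3(BJ)/def2-SVP in the gas phase.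

From where is the barrier counted? This step has one reactant, and the figures so far start from its lowest minimum. The minimum at the reactant end of the path is a second starting point, and from it the calculation finds a barrier of 30.5 kcal/mol above the minimum at the reactant end of the path, in electronic energy at ωB97M-V/def2-TZVP//B3LYP-D3(BJ)/def2-SVP in the gas phase.

Where does the step lead? It ends at `[CH2:3]=[C:1](CC(=O)OC)[O:6][SiH3:5]`, with Si5 on O6. The step shows a reaction energy that comes to -4.0 kcal/mol between the minima at the two ends of the path, in electronic energy at B3LYP-D3(BJ)/def2-SVP in the gas phase. The path shows a reaction energy that comes to -6.0 kcal/mol between the minima at the two ends of the path, in electronic energy at ωB97M-V/def2-TZVP//B3LYP-D3(BJ)/def2-SVP in the gas phase.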